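I start with what the forecaster could see. It had the two structures, the bonds that change, the level and the medium. It had no number from the calculation.

The reactant is `C[C:3]1=[CH:9][CH:1](C)[CH:4]=[N:5]1`. It is a five-membered ring. C1 carries a methyl group and a hydrogen and is bonded to C9 and C4. C4 is double-bonded to N5. C3 carries the other methyl group. The product is `C[C:3](=[N+:5]=[CH-:4])/[CH:9]=[CH:1]/C`. It is an open chain. N5 is drawn with a positive formal charge, C4 with a negative one. I commit to the bond list. C1-C4 breaks. C1-C9 rises to a double bond. C3-C9 drops to a single bond. C3-N5 rises to a double bond. The reacting atoms make a ring of five atoms at the transition state.

Now the forecaster's reasoning. The forecaster reasoned that the reverse ring closure should be easy and strongly downhill. It reasoned that the opening would therefore have to pay the whole energy gap to the charged open chain plus a small intrinsic barrier. The forecaster thought that the two methyl groups would change the barrier only slightly. From the strongly uphill course the forecaster inferred that the transition state should look like the open chain. It expected C1-C4 to be stretched well past a normal single bond there, past the midpoint toward full separation.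

I go to the geometry. The calculation gives C1-C4 at 1.51 Å at the reactant end of the path. At the saddle point it gives C1-C4 at 2.42 Å at the transition state. On this length: the forecast of 2.15 Å for C1-C4 is 0.27 Å shorter than the calculated value.

Next question: how far have the bonds come? A word on terms: by bond order is meant the Wiberg bond order in the IAO basis, by charge the IAO charge, at B3LYP-D3(BJ)/def2-SVP. The calculation gives a C1-C4 bond order of 0.31 at the transition state. The other three show a C1-C9 bond order of 1.56, a C3-C9 bond order of 1.31 and a C3-N5 bond order of 1.39. As for progress, C1-C4 has made 75% of its change in bond order. As for the course of the path, along the path the bonds change in one stage. On the position of the transition state: the blind forecast that the transition state would be late holds: the transition state is late.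

I check the charges at the two ends of the bond that breaks. For C4 the calculation gives 0.03 e on C4 at the reactant end of the path and -0.14 e on C4 at the transition state. For C1 it gives -0.13 e on C1 at the reactant end of the path and -0.13 e on C1 at the transition state.

Now I need energies. The convention: what follows is electronic energy at M06-2X/def2-TZVP on geometries from B3LYP-D3(BJ)/def2-SVP in the gas phase wherever nothing else is named, with each barrier counted from the minimum at the reactant end of the path. How high does the open chain lie? The calculation gives a reaction energy in electronic energy between the minima at the two ends of the path at M06-2X/def2-TZVP//B3LYP-D3(BJ)/def2-SVP in the gas phase that comes to 45.7 kcal/mol. Then the climb itself. On the geometry level the calculation gives a barrier in electronic energy above the minimum at the reactant end of the path at B3LYP-D3(BJ)/def2-SVP in the gas phase that comes to 53.1 kcal/mol. A second functional gives a barrier in electronic energy above the minimum at the reactant end of the path at ωB97M-V/def2-TZVP//B3LYP-D3(BJ)/def2-SVP in the gas phase that comes to 59.7 kcal/mol. The one to be judged is a barrier in electronic energy above the minimum at the reactant end of the path at M06-2X/def2-TZVP//B3LYP-D3(BJ)/def2-SVP in the gas phase that comes to 59.0 kcal/mol. On the barrier: the blind forecast of 45.0 kcal/mol for the barrier in electronic energy above the minimum at the reactant end of the path at M06-2X/def2-TZVP//B3LYP-D3(BJ)/def2-SVP in the gas phase lies 14.0 kcal/mol under the calculated value.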